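Start with the atoms that react in `CCOC(=O)[C:2]#[N+:7][O-:4].COC[C:5]#[CH:8]>>CCOC(=O)[c:2]1[n:7][o:4][cH:8][c:5]1COC`. On the left stands a chain of three atoms, C2, N7 and O4. C2 carries an ethyl ester group through its carbonyl carbon, N7 bears a formal positive charge and O4 a formal negative one. Beside it stands a terminal alkyne: C5 carries a methoxymethyl group, and C8 carries a hydrogen.

What has to happen to these atoms? Two bonds form, C2-C5 and O4-C8. In the product, C2, N7, O4, C8 and C5 make up a ring; the ester group stands on C2, the methoxymethyl group on C5 and the hydrogen on C8.

The step drawn here, read from left to right, is a 1,3-dipolar cycloaddition of a nitrile oxide to an alkyne.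

Where was the saddle point of this step located? The saddle point and the minima on both sides were optimised at B3LYP-D3(BJ)/def2-SVP, in gas phase. At the saddle point the reacting atoms form a ring of five atoms. Every other level in this text is a single point on those geometries.

Unless the sentence names something else, read every energy as electronic energy at B3LYP-D3(BJ)/def2-SVP in the gas phase and every barrier as measured from the separated molecules.

How far does the barrier differ when the level changes? Two levels keep the basis set of the optimisation and differ from it in the rest. Going from B3LYP-D3(BJ)/def2-SVP to B3LYP/def2-SVP//B3LYP-D3(BJ)/def2-SVP, in electronic energy in the gas phase, raises the barrier, counted from the separated molecules, by 5.9 kcal/mol. For the other of the two, going from B3LYP-D3(BJ)/def2-SVP to PBE0-D3(BJ)/def2-SVP//B3LYP-D3(BJ)/def2-SVP, in electronic energy in the gas phase, moves the barrier, counted from the separated molecules, by 0.5 kcal/mol: the two values count as about the same. One level keeps the functional and the dispersion term of the optimisation and takes another basis set: going from B3LYP-D3(BJ)/def2-SVP to B3LYP-D3(BJ)/6-31G(d)//B3LYP-D3(BJ)/def2-SVP, in electronic energy in the gas phase, lowers the barrier, counted from the separated molecules, by 2.1 kcal/mol. Two levels differ from the optimisation in functional and in basis set, and they share one basis set with each other. Going from B3LYP-D3(BJ)/def2-SVP to M06-2X/def2-TZVP//B3LYP-D3(BJ)/def2-SVP, in electronic energy in the gas phase, raises the barrier, counted from the separated molecules, by 7.3 kcal/mol. For the last of them, going from B3LYP-D3(BJ)/def2-SVP to ωB97X-D/def2-TZVP//B3LYP-D3(BJ)/def2-SVP, in electronic energy in the gas phase, raises the barrier, counted from the separated molecules, by 6.9 kcal/mol.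

How high, then, is the barrier at each level? The step faces a barrier that comes to 8.4 kcal/mol in electronic energy above the separated molecules at B3LYP-D3(BJ)/def2-SVP in the gas phase. Next in the same order stands a barrier that comes to 14.3 kcal/mol in electronic energy above the separated molecules at B3LYP/def2-SVP//B3LYP-D3(BJ)/def2-SVP in the gas phase, and then a barrier that comes to 8.9 kcal/mol in electronic energy above the separated molecules at PBE0-D3(BJ)/def2-SVP//B3LYP-D3(BJ)/def2-SVP in the gas phase. Then comes a barrier that comes to 6.3 kcal/mol in electronic energy above the separated molecules at B3LYP-D3(BJ)/6-31G(d)//B3LYP-D3(BJ)/def2-SVP in the gas phase. The last two entries are a barrier that comes to 15.7 kcal/mol in electronic energy above the separated molecules at M06-2X/def2-TZVP//B3LYP-D3(BJ)/def2-SVP in the gas phase and a barrier that comes to 15.3 kcal/mol in electronic energy above the separated molecules at ωB97X-D/def2-TZVP//B3LYP-D3(BJ)/def2-SVP in the gas phase.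

What energy separates the two sides of the whole step? The calculation opens with a -84.8 kcal/mol reaction energy in electronic energy between the separate, relaxed molecules of the two sides at B3LYP-D3(BJ)/def2-SVP in the gas phase, then a -78.7 kcal/mol reaction energy in electronic energy between the separate, relaxed molecules of the two sides at B3LYP/def2-SVP//B3LYP-D3(BJ)/def2-SVP in the gas phase. Beside these stand a -92.8 kcal/mol reaction energy in electronic energy between the separate, relaxed molecules of the two sides at PBE0-D3(BJ)/def2-SVP//B3LYP-D3(BJ)/def2-SVP in the gas phase and a -88.8 kcal/mol reaction energy in electronic energy between the separate, relaxed molecules of the two sides at B3LYP-D3(BJ)/6-31G(d)//B3LYP-D3(BJ)/def2-SVP in the gas phase. The series closes with a -84.3 kcal/mol reaction energy in electronic energy between the separate, relaxed molecules of the two sides at M06-2X/def2-TZVP//B3LYP-D3(BJ)/def2-SVP in the gas phase and a -84.7 kcal/mol reaction energy in electronic energy between the separate, relaxed molecules of the two sides at ωB97X-D/def2-TZVP//B3LYP-D3(BJ)/def2-SVP in the gas phase.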